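`Br[C:8]([CH:3]=[CH2:9])=[CH2:7].Fc1cc(F)cc(C[CH:6]=[O:2])c1`

Which number do I quote as the barrier of this step?

The bonds to make are C9-C6 and C7-O2, and they are made in `Br[C:8]([CH:3]=[CH2:9])=[CH2:7].Fc1cc(F)cc(C[CH:6]=[O:2])c1>>Fc1cc(F)cc(C[C@H:6]2[CH2:9][CH:3]=[C:8](Br)[CH2:7][O:2]2)c1`. The remaining changes sit in bonds that are already there: C6-O2 drops to a single bond, C9-C3 drops to a single bond, C8-C7 drops to a single bond, and C3-C8 rises to a double bond. The product carries a ring of six atoms, C6, C9, C3, C8, C7 and O2, with the bromine on C8 and the difluorobenzyl group on C6. As drawn, from left to right, this step is a hetero-Diels-Alder reaction of a diene with a heterodienophile. In the calculation the transition state is endo, and its reacting atoms form a ring of six atoms.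

Now to your question. How high does that saddle point stand? Which kind of energy carries the height, and from which zero is it counted? Let us fix one convention and then move away from it a piece at a time: energies are given in electronic energy at ωB97M-V/def2-TZVP//B3LYP-D3(BJ)/def2-SVP in the gas phase and a barrier is counted from the separated molecules, unless something else is named. On that footing the calculation has a barrier of 24.1 kcal/mol in electronic energy above the separated molecules at ωB97M-V/def2-TZVP//B3LYP-D3(BJ)/def2-SVP in the gas phase.

Now walk along the kinds of energy. The next entry is a barrier of 26.4 kcal/mol in electronic energy with zero-point energy above the separated molecules at ωB97M-V/def2-TZVP//B3LYP-D3(BJ)/def2-SVP in the gas phase. Then comes a barrier of 25.4 kcal/mol in enthalpy above the separated molecules at ωB97M-V/def2-TZVP//B3LYP-D3(BJ)/def2-SVP in the gas phase. The next quantity is the one that enters a rate expression: the height of the saddle point over the starting point at a given temperature, with the heat and entropy terms counted. Here the entry is a barrier of 41.4 kcal/mol in free energy (harmonic, 1 atm) above the separated molecules at ωB97M-V/def2-TZVP//B3LYP-D3(BJ)/def2-SVP in the gas phase. A different treatment of the low modes gives a barrier of 41.9 kcal/mol in free energy (low modes after Grimme, 1 atm) above the separated molecules at ωB97M-V/def2-TZVP//B3LYP-D3(BJ)/def2-SVP in the gas phase. A change of standard state gives a barrier of 39.5 kcal/mol in free energy (harmonic, 1 M) above the separated molecules at ωB97M-V/def2-TZVP//B3LYP-D3(BJ)/def2-SVP in the gas phase. With both changes in place, the entry is a barrier of 40.0 kcal/mol in free energy (low modes after Grimme, 1 M) above the separated molecules at ωB97M-V/def2-TZVP//B3LYP-D3(BJ)/def2-SVP in the gas phase.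

All of these count from the separated molecules. The two partners also meet in a complex, and from that second starting point the calculation has a barrier of 28.1 kcal/mol in electronic energy above the complex of the two partners at ωB97M-V/def2-TZVP//B3LYP-D3(BJ)/def2-SVP in the gas phase. Counted from the complex of the two partners the barrier in electronic energy at B3LYP-D3(BJ)/def2-SVP in the gas phase is 5.7 kcal/mol higher than counted from the separated molecules. Keep basis-set superposition in mind: with a double-zeta basis, partners that sit close use each other's basis functions, so the complex and the saddle point both come out a few kcal/mol too low relative to the separated molecules. The same saddle point, taken from the complex, also carries a barrier of 33.9 kcal/mol in free energy (harmonic, 1 atm) above the complex of the two partners at ωB97M-V/def2-TZVP//B3LYP-D3(BJ)/def2-SVP in the gas phase.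

And where does the step lead? The path ends with a reaction energy that comes to -22.5 kcal/mol in electronic energy between the minima at the two ends of the path at ωB97M-V/def2-TZVP//B3LYP-D3(BJ)/def2-SVP in the gas phase. The geometry method gives a reaction energy that comes to -21.7 kcal/mol in electronic energy between the minima at the two ends of the path at B3LYP-D3(BJ)/def2-SVP in the gas phase.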